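This case begins with a forecaster who could see the structures, the bonds that change, the level, the medium and the question asked, and it could see no number from the calculation. The reaction as drawn is `COc1cccc[n:5]1.C1CC[CH:9]([Cl:1])C1>>COc1cccc[n+:5]1[CH:9]1CCCC1.[Cl-:1]`. As drawn, from left to right, this step is a Menshutkin-type alkylation of an azine at nitrogen by an alkyl halide. Partner A is `COc1cccc[n:5]1`, which bears N5, and partner B is `[Cl:1][CH:9]1CCCC1`, which bears Cl1 and C9.

Partner A is a six-membered ring that contains N5, and a methoxy group stands on the ring carbon next to N5. Partner B is a five-membered carbon ring, and Cl1 stands on C9. The drawing fixes the changes in bonding: N5-C9 forms and C9-Cl1 breaks. Two neutral molecules stand on the left. A cation with its formal positive charge on N5 and a chloride anion stand on the right.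

The forecaster pictured N5 attacking C9 from the side opposite Cl1. It reasoned that two neutral molecules would become an ion pair, and that the polar medium would help the later part of the path. Several features were expected to push the barrier up. The two ring methylene groups next to C9 should get in the way of the approach. The planar arrangement at the transition state should also cost the five-membered ring some energy. The methoxy group was thought to withdraw inductively and to obstruct the lone pair of N5, so the forecaster judged the nitrogen a poor nucleophile. Chloride was thought to be a moderate leaving group. From these features the forecaster inferred a figure for the barrier.

The forecaster reasoned that a weak nucleophile and a secondary centre would demand a well-stretched C9-Cl1 by the time N5 came within bonding range. It guessed a length for each of the two bonds. It expected both distances to be displaced by a comparable fraction from their values at the ends of the path, and it concluded that the transition state would be central.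

Now the computed path, beginning with the bond that breaks. The optimised structure at the start has a C9-Cl1 distance of 1.86 Å at the reactant end of the path. The saddle point has a C9-Cl1 distance of 2.57 Å at the transition state. On this distance, the forecast of 2.45 Å for C9-Cl1 was 0.12 Å too short, which counts as a hit.

The forming bond is the next question. The path ends with an N5-C9 distance of 1.50 Å at the product end of the path, and the saddle point has an N5-C9 distance of 2.42 Å at the transition state. The forecast of 2.15 Å for N5-C9 was 0.27 Å too short.

Distances alone leave open how much bonding remains at the saddle point. Charges are IAO charges and bond orders are Wiberg bond orders in the IAO basis, at B3LYP-D3(BJ)/ma-def2-SVP (with p functions on hydrogen). In these terms the structure has N5-C9 with a bond order of 0.20 at the transition state and C9-Cl1 with a bond order of 0.33. N5-C9 stands at 22% of its change in bond order, and C9-Cl1 stands at 65% of its change in bond order. On average the two forming and breaking bonds stand at 43% of their change in bond order. As for the look of the saddle point, the blind forecast that the transition state would be central holds: this is a central transition state. At the transition state, C9-Cl1 is further along than N5-C9, and along the path C9-Cl1 changes before N5-C9. Along the path the bonds change in one stage.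

The charges can be read at the same two points of the path. Cl1 carries a charge of -0.22 e on Cl1 at the reactant end of the path and then a charge of -0.76 e on Cl1 at the transition state. C9 carries a charge of -0.04 e on C9 at the reactant end of the path and then a charge of 0.15 e on C9 at the transition state. N5 carries a charge of -0.35 e on N5 at the reactant end of the path and then a charge of -0.27 e on N5 at the transition state. Between the two molecules, partner A has given up 0.17 e of charge at the transition state, and partner B has taken up 0.17 e of charge at the transition state.

The frontier orbitals of the two molecules belong beside these charges. They include the HOMO of partner A at -6.8 eV at B3LYP-D3(BJ)/ma-def2-SVP (with p functions on hydrogen) and the LUMO of partner B at 0.1 eV at B3LYP-D3(BJ)/ma-def2-SVP (with p functions on hydrogen), along with the HOMO of partner B at -8.1 eV at B3LYP-D3(BJ)/ma-def2-SVP (with p functions on hydrogen) and the LUMO of partner A at -1.1 eV at B3LYP-D3(BJ)/ma-def2-SVP (with p functions on hydrogen). The gap from the HOMO of partner A to the LUMO of partner B at B3LYP-D3(BJ)/ma-def2-SVP (with p functions on hydrogen), 6.9 eV, and the gap from the HOMO of partner B to the LUMO of partner A at B3LYP-D3(BJ)/ma-def2-SVP (with p functions on hydrogen), 7.0 eV, are about the same.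

Energies remain. What follows is free energy (low modes after Grimme, 1 M) at ωB97M-V/def2-TZVP on geometries from B3LYP-D3(BJ)/ma-def2-SVP (with p functions on hydrogen) in a conductor-like polarizable continuum model of acetonitrile wherever nothing else is named, with each barrier counted from the complex of the two partners; the geometries were optimised in that medium too. Going from the gas phase to a conductor-like polarizable continuum model of dichloromethane at B3LYP-D3(BJ)/ma-def2-SVP (with p functions on hydrogen), both on the geometries optimised in a conductor-like polarizable continuum model of acetonitrile, in electronic energy, lowers the barrier, counted from the separated molecules, by 10.7 kcal/mol. Going from the gas phase to a conductor-like polarizable continuum model of acetonitrile at B3LYP-D3(BJ)/ma-def2-SVP (with p functions on hydrogen), both on the geometries optimised in a conductor-like polarizable continuum model of acetonitrile, in electronic energy, lowers the barrier, counted from the separated molecules, by 12.1 kcal/mol. Going from the gas phase to a conductor-like polarizable continuum model of water at B3LYP-D3(BJ)/ma-def2-SVP (with p functions on hydrogen), both on the geometries optimised in a conductor-like polarizable continuum model of acetonitrile, in electronic energy, lowers the barrier, counted from the separated molecules, by 12.4 kcal/mol. For the step as a whole, the calculation has a reaction energy in free energy (low modes after Grimme, 1 M) between the minima at the two ends of the path at ωB97M-V/def2-TZVP//B3LYP-D3(BJ)/ma-def2-SVP (with p functions on hydrogen) in a conductor-like polarizable continuum model of acetonitrile that comes to -7.1 kcal/mol. The climb itself comes next. Keeping the structures of the saddle point and of the minima on both sides as B3LYP-D3(BJ)/ma-def2-SVP (with p functions on hydrogen) gave them, the barrier in free energy (low modes after Grimme, 1 M) above the complex of the two partners in a conductor-like polarizable continuum model of acetonitrile is 16.9 kcal/mol at B3LYP-D3(BJ)/ma-def2-SVP (with p functions on hydrogen), 25.2 kcal/mol at M06-2X/def2-TZVP, 23.7 kcal/mol at PBE0-D3(BJ)/def2-TZVP, 24.7 kcal/mol at ωB97X-D/def2-TZVP and 24.2 kcal/mol at ωB97M-V/def2-TZVP. The blind forecast of 31.0 kcal/mol for the barrier in free energy (low modes after Grimme, 1 M) above the complex of the two partners at ωB97M-V/def2-TZVP//B3LYP-D3(BJ)/ma-def2-SVP (with p functions on hydrogen) in a conductor-like polarizable continuum model of acetonitrile was 6.8 kcal/mol too high.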